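`N[NH:5][CH:2]=[CH2:3]`

Look at the ring of atoms in which the bonds change: N5, C2 and C3, the three reacting atoms that form a ring at the saddle point. You start from `C=CNN`, drawn with its labels as `N[NH:5][CH:2]=[CH2:3]`. What is bonded to what? N5 carries an amino group and a hydrogen, and it is joined to C2. C2 is doubly bonded to the methylene end C3. In the reactant N5 and C3 have no bond between them.

Now read the product, `N[N@H+:5]1[CH2:3][CH-:2]1`. N5-C3 forms, so a ring closes. C2-C3 drops to a single bond. What do the formal charges say? N5 now has four bonds and is drawn with a positive charge, while C2 is drawn with a negative charge. The whole step is `N[NH:5][CH:2]=[CH2:3]>>N[N@H+:5]1[CH2:3][CH-:2]1`.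

The saddle point and the minima on both sides of it were optimised at B3LYP-D3(BJ)/def2-SVP, and every other level named below is a single point on those geometries. Here is what is open. How high is the barrier for closing this ring? How does the product end compare in energy with the reactant end? And how much does each number depend on the level at which you ask?

You need a convention before any energy: unless something else is named, an energy here is an electronic energy at B3LYP-D3(BJ)/def2-SVP in the gas phase, and a barrier is counted from the minimum at the reactant end of the path. For the climb to the saddle point the calculation finds a 77.5 kcal/mol barrier in electronic energy above the minimum at the reactant end of the path at B3LYP-D3(BJ)/def2-SVP in the gas phase. Between the two ends of the path lies a 65.1 kcal/mol reaction energy in electronic energy between the minima at the two ends of the path at B3LYP-D3(BJ)/def2-SVP in the gas phase.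

Take away the dispersion term, and what do you get? You get a 77.6 kcal/mol barrier in electronic energy above the minimum at the reactant end of the path at B3LYP/def2-SVP//B3LYP-D3(BJ)/def2-SVP in the gas phase. As for the size of that term, at B3LYP-D3(BJ)/def2-SVP, in electronic energy, the D3(BJ) dispersion term moves the barrier, counted from the minimum at the reactant end of the path, by 0.2 kcal/mol, which counts as about the same. The step itself comes out with a 65.5 kcal/mol reaction energy in electronic energy between the minima at the two ends of the path at B3LYP/def2-SVP//B3LYP-D3(BJ)/def2-SVP in the gas phase.

Now you turn to a single point with another name. Here the computed value is a 77.4 kcal/mol barrier in electronic energy above the minimum at the reactant end of the path at M06-2X/def2-TZVP//B3LYP-D3(BJ)/def2-SVP in the gas phase. Against the geometry's own level, in electronic energy in the gas phase, the change from B3LYP-D3(BJ)/def2-SVP to M06-2X/def2-TZVP//B3LYP-D3(BJ)/def2-SVP moves the barrier, counted from the minimum at the reactant end of the path, by 0.1 kcal/mol, which counts as about the same. For the step you read a 59.5 kcal/mol reaction energy in electronic energy between the minima at the two ends of the path at M06-2X/def2-TZVP//B3LYP-D3(BJ)/def2-SVP in the gas phase.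

One single point is still to come. For the step you find a 60.5 kcal/mol reaction energy in electronic energy between the minima at the two ends of the path at ωB97M-V/def2-TZVP//B3LYP-D3(BJ)/def2-SVP in the gas phase. For the saddle point you have a 76.8 kcal/mol barrier in electronic energy above the minimum at the reactant end of the path at ωB97M-V/def2-TZVP//B3LYP-D3(BJ)/def2-SVP in the gas phase. And the shift? In electronic energy in the gas phase, the change from B3LYP-D3(BJ)/def2-SVP to ωB97M-V/def2-TZVP//B3LYP-D3(BJ)/def2-SVP moves the barrier, counted from the minimum at the reactant end of the path, by 0.7 kcal/mol, which counts as about the same.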